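`COc1cccc([C@H:6]([CH:1]=[CH2:2])[O:8][C:4](C)=[NH:7])c1`

The bond N7-C2 forms and the bond O8-C6 breaks in `COc1cccc([C@H:6]([CH:1]=[CH2:2])[O:8][C:4](C)=[NH:7])c1>>COc1cccc(/[CH:6]=[CH:1]/[CH2:2][NH:7][C:4](C)=[O:8])c1`. The step drawn here, read from left to right, is a [3,3]-sigmatropic rearrangement of an allylic imidate to an amide (the Overman type).

Reading the drawing, C4 starts with a methyl group, a double bond to N7 and a single bond to O8. C6 starts with O8, the benzene ring with its methoxy group, and the vinyl carbons C1 and C2. C4-O8 rises to a double bond and N7-C4 drops to a single bond. C6-C1 rises to a double bond and C1-C2 drops to a single bond. The stereocentre drawn at C6 is gone in the product, where C6 is an alkene carbon and the new double bond is drawn trans. The ring of six atoms runs through N7, C4, O8, C6, C1 and C2, and the calculation has it as a chair at the saddle point.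

When somebody hands me a barrier for a step like this, I have three questions. How high is the saddle point? Counted from where? And what becomes of the figure when the same structures go to other levels?

To begin with the convention, energies are given in electronic energy at ωB97M-V/def2-TZVP//B3LYP-D3(BJ)/def2-SVP in the gas phase and a barrier is counted from the reactant at its lowest located minimum, unless something else is named. For this step, the calculation arrives at a barrier that comes to 39.2 kcal/mol above the reactant at its lowest located minimum, in electronic energy at ωB97M-V/def2-TZVP//B3LYP-D3(BJ)/def2-SVP in the gas phase.

Now the starting point. The path has a minimum of its own at the reactant end, and the same saddle point stands at a barrier that comes to 31.5 kcal/mol above the minimum at the reactant end of the path, in electronic energy at ωB97M-V/def2-TZVP//B3LYP-D3(BJ)/def2-SVP in the gas phase.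

Next comes the level of theory. Side by side, one set of structures, the saddle point and the minima on both sides as optimised at B3LYP-D3(BJ)/def2-SVP, gives a barrier in electronic energy above the reactant at its lowest located minimum in the gas phase of 33.4 kcal/mol at B3LYP-D3(BJ)/def2-SVP, 33.5 kcal/mol at B3LYP/6-31G(d), 32.1 kcal/mol at B3LYP-D3(BJ)/6-31G(d), 31.4 kcal/mol at B3LYP-D3(BJ)/def2-TZVP and 39.2 kcal/mol at ωB97M-V/def2-TZVP.

Each of these can also be read against the level that produced the geometries. Dropping the dispersion term and changing the basis set together, in electronic energy in the gas phase, the change from B3LYP-D3(BJ)/def2-SVP to B3LYP/6-31G(d)//B3LYP-D3(BJ)/def2-SVP moves the barrier, counted from the reactant at its lowest located minimum, by 0.1 kcal/mol: the two values count as about the same. Keeping the dispersion term and changing the basis set alone, in electronic energy in the gas phase, the change from B3LYP-D3(BJ)/def2-SVP to B3LYP-D3(BJ)/6-31G(d)//B3LYP-D3(BJ)/def2-SVP lowers the barrier, counted from the reactant at its lowest located minimum, by 1.3 kcal/mol. With the other basis set of that functional, in electronic energy in the gas phase, the change from B3LYP-D3(BJ)/def2-SVP to B3LYP-D3(BJ)/def2-TZVP//B3LYP-D3(BJ)/def2-SVP lowers the barrier, counted from the reactant at its lowest located minimum, by 2.0 kcal/mol.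

That leaves where the step leads, with the amide at the far end of the path.

The step has a reaction energy of -26.4 kcal/mol between the minima at the two ends of the path, in electronic energy at ωB97M-V/def2-TZVP//B3LYP-D3(BJ)/def2-SVP in the gas phase.

The same step shows a reaction energy of -30.6 kcal/mol between the minima at the two ends of the path, in electronic energy at B3LYP-D3(BJ)/def2-SVP in the gas phase.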